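A: The forecaster saw the structures, the bonds that change, the level, the medium and what was asked, and it saw no number of the calculation. This is the step it had in front of it: `c1ccc(-c2c[c:8]([O:3][CH2:4][CH:9]=[CH2:5])[cH:10][cH:1][cH:11]2)cc1>>C1=C(c2ccccc2)[CH:11]=[CH:1][C@H:10]([CH2:5][CH:9]=[CH2:4])[C:8]1=[O:3]`

B: Read the drawing for me. What is joined to what on the left?

A: A benzene ring carries the oxygen O3 on C8 and a phenyl group on another ring carbon. O3 is joined to C4, a methylene end, and C4 is joined to C9. C9 and the terminal carbon C5 share a double bond. C10 is a ring carbon with a hydrogen, next to C8. The phenyl group stands para to C10 and meta to C8.

B: And on the right?

A: The six-membered ring now has a carbonyl at C8. C10 is a saturated carbon that holds a hydrogen and the allyl group, attached through C5. C4 has become the terminal alkene carbon.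

B: So which bonds must change?

A: C10-C5 forms and O3-C4 breaks. C8-O3 rises to a double bond, C4-C9 rises to a double bond, and C9-C5 drops to a single bond. In the ring, C10-C8 and C10-C1 drop to single bonds, and C1-C11 rises to a double bond.

A: The step drawn here, read from left to right, is a Claisen-type [3,3]-sigmatropic rearrangement of an allyl vinyl or allyl aryl ether, sulfide or amine.

B: What did the forecaster make of the cost?

A: The forecaster reasoned that the cost would lie mainly in disrupting the benzene ring at the transition state. It expected the developing carbonyl and the new carbon-carbon bond to repay part of that. It thought the phenyl group would only weakly perturb C10. The forecaster judged that the barrier should be close to that of the same ether without the phenyl group, perhaps slightly lower. The forecaster concluded with one figure for the barrier.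

B: And the saddle point itself?

A: The forecaster expected an early transition state. It reasoned that a reactant with a benzene ring and a product in which that ring is no longer aromatic would give a transition state closer to a dissociated allyl unit than to the product, but that inference is mistaken: by Hammond's postulate, the cost of losing aromaticity tends to make the transition state later and more product-like. The forecaster pictured O3-C4 as clearly stretched there. It expected C10-C5 to be still long.

B: Now the calculation. What does the breaking bond measure?

A: The computed path has O3-C4 measuring 1.42 Å at the reactant end of the path and O3-C4 measuring 2.12 Å at the transition state. The forecast of 2.02 Å for O3-C4 turned out 0.10 Å too short, which counts as a hit.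

B: And the bond that forms?

A: Along the same path stand C10-C5 measuring 1.56 Å at the product end of the path and C10-C5 measuring 2.19 Å at the transition state. The forecast of 2.25 Å for C10-C5 turned out 0.06 Å too long, which counts as a hit.

B: What motion belongs to that saddle point?

A: The structure carries a single imaginary frequency of 390i cm-1. Of the stretching of the two forming and breaking bonds in the imaginary mode, C10-C5 makes up 51%. The six atoms O3, C4, C9, C5, C10 and C8 lie there roughly as in the chair form of cyclohexane.

B: And where does the transition state sit on the path?

A: The bond orders are of Wiberg's kind, in the IAO basis and the charges are IAO charges, at B3LYP-D3(BJ)/def2-SVP. The saddle point has a C10-C5 bond order of 0.38 at the transition state and an O3-C4 bond order of 0.30. C10-C5 has covered 40% of the way to its product bond order, and O3-C4 has covered 69% of the way to its product bond order. The two forming and breaking bonds have made 54% of their change in bond order on average. The blind forecast that the transition state would be early does not hold: the saddle point is central.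

B: Which of the two bonds moves ahead?

A: Along the path O3-C4 changes before C10-C5. At the transition state, C10-C5 is less advanced than O3-C4, with a synchronicity of 0.73 at the transition state. The path runs in one stage.

B: What do the remaining bonds look like at that point?

A: The allyl part shows a C4-C9 bond order of 1.51 at the transition state and a C9-C5 bond order of 1.42. The ring has a C10-C8 bond order of 1.17, a C10-C1 bond order of 1.25 and a C1-C11 bond order of 1.60. The link from the ring to the oxygen stands at a C8-O3 bond order of 1.44.

B: And the charges on the atoms of the breaking bond?

A: The oxygen carries -0.33 e on O3 at the reactant end of the path and -0.45 e on O3 at the transition state. Its partner carries -0.04 e on C4 at the reactant end of the path and -0.15 e on C4 at the transition state.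

B: That leaves the energy. How high is the climb?

A: For the energies, the setting, unless another is named: electronic energy, ωB97X-D/def2-SVP//B3LYP-D3(BJ)/def2-SVP, the gas phase, with a barrier measured from the minimum at the reactant end of the path. The calculation puts a reaction energy of 10.9 kcal/mol in electronic energy between the minima at the two ends of the path at ωB97X-D/def2-SVP//B3LYP-D3(BJ)/def2-SVP in the gas phase on the step. The climb comes out as a barrier that comes to 41.8 kcal/mol in electronic energy above the minimum at the reactant end of the path at ωB97X-D/def2-SVP//B3LYP-D3(BJ)/def2-SVP in the gas phase. The blind forecast of 31.0 kcal/mol for the barrier in electronic energy above the minimum at the reactant end of the path at ωB97X-D/def2-SVP//B3LYP-D3(BJ)/def2-SVP in the gas phase turned out 10.8 kcal/mol too low.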